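One group separates the two aldehydes: a methoxymethyl group in `COCCC=O` and a methoxycarbonyloxy group in `COC(=O)OCC=O`. Everything else is shared, including the diene `C1=CC2(C=C1)CC2`. For the methoxymethyl member the reaction is drawn as `C1CC12[CH:4]=[CH:8][CH:1]=[CH:9]2.COCC[CH:3]=[O:6]>>COCC[C@H:3]1[C@@H:4]2C3(CC3)[C@@H:9]([CH:1]=[CH:8]2)[O:6]1`. The carbonyl group of the aldehyde adds across the two ends of the diene: C4-C3 forms and C9-O6 forms. C3-O6 drops to a single bond, C4-C8 and C1-C9 drop to single bonds, and C8-C1 rises to a double bond. The spiro carbon stays bonded to C4 and C9 and becomes the one-carbon bridge of the bicyclic product, with C8 and C1 in a second bridge and C3 and O6 in the third.

The varied group stands on neither C3 nor O6. It is attached to the methylene carbon bound to C3, one atom removed from a carbon that gains a bond. Two questions are open. How does the barrier respond to a change at that position? And does the change alter the transition state at the bonds being made?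

What follows is electronic energy at ωB97M-V/def2-TZVP on geometries from B3LYP-D3(BJ)/def2-SVP in the gas phase, with each barrier counted from the separated molecules, wherever nothing else is named. In the calculation, going from the methoxymethyl member to the methoxycarbonyloxy member lowers the barrier in electronic energy above the separated molecules at ωB97M-V/def2-TZVP//B3LYP-D3(BJ)/def2-SVP in the gas phase by 4.7 kcal/mol, from 23.7 kcal/mol to 19.0 kcal/mol.

Now the transition states. Both are endo, with the reacting atoms in a ring of six atoms. By bond order is meant the Wiberg bond order in the IAO basis, by charge the IAO charge, at B3LYP-D3(BJ)/def2-SVP. C3 bears the methylene carbon that holds the group, and the opening question sets C4-C3 against C9-O6: which of the two new bonds has come further? C4-C3 is further along than C9-O6 at the transition state of the methoxymethyl member, and at the transition state of the methoxycarbonyloxy member, C4-C3 is further along than C9-O6. Where on the path do the two saddle points stand? The transition state is central in both members. How do they compare in progress, in charge at the reacting atoms and in the evenness of the bond changes? The two members are about the same in the mean share of their change in bond order that the two forming bonds have made, the charge on C4, the charge on C9, the charge on C3, the charge on O6 and the synchronicity, all at the transition state.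

Where does each step end? At the end of the path, the reaction energy in electronic energy between the separate, relaxed molecules of the two sides at ωB97M-V/def2-TZVP//B3LYP-D3(BJ)/def2-SVP in the gas phase for the methoxymethyl member, -8.0 kcal/mol, is higher than that for the methoxycarbonyloxy member, -10.9 kcal/mol. A second pair of barriers comes from the method that supplied the geometries, and there the barrier in electronic energy above the separated molecules at B3LYP-D3(BJ)/def2-SVP in the gas phase for the methoxycarbonyloxy member, 15.2 kcal/mol, is lower than that for the methoxymethyl member, 20.5 kcal/mol.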